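Look first at what sits on the reacting atoms. The diene `CC[C:2]1=[CH:1][CH:8]=[CH:4]C1` is a five-membered ring, and its terminus C2 carries an ethyl group, while the other terminus C4 carries only hydrogen. In the partner `[CH2:3]=[C:6](Cl)C=O`, C6 bears both a chlorine and a formyl group, and C3 is a plain methylene end. Which bonds must change? C2-C6 forms and C4-C3 forms. C1-C8 rises to a double bond, and each of C2-C1, C8-C4 and C6-C3 drops to a single bond. The reacting atoms make a ring of six at the transition state, which is exo and has the formyl group s-cis to the C6-C3 double bond, and the product is `CC[C@]12C=C[C@H](C1)C[C@]2(Cl)C=O`.

What would you say about the energies from the drawings alone? The forecaster reasoned that the formyl group and the chlorine lower the empty orbital of the alkene. It reasoned that the ethyl group on the diene acts as a donor, so that the electronic pairing should be good. It expected a price for joining two carbons that both end up with four carbon or chlorine neighbours, and it expected the exo arrangement to give up some stabilisation. For the reaction energy, the forecaster reasoned that trading two pi bonds for two sigma bonds should release much energy. It thought that the two adjacent substituted carbons and the lost conjugation with the aldehyde would trim the release somewhat.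

Now you need a convention: energies are given in electronic energy at ωB97M-V/def2-TZVP//B3LYP-D3(BJ)/def2-SVP in the gas phase, unless something else is named, and a barrier is counted from the separated molecules. For this saddle point the calculation finds a barrier in electronic energy above the separated molecules at ωB97M-V/def2-TZVP//B3LYP-D3(BJ)/def2-SVP in the gas phase that comes to 9.0 kcal/mol. On the height of the climb, the blind forecast of 17.0 kcal/mol for the barrier in electronic energy above the separated molecules at ωB97M-V/def2-TZVP//B3LYP-D3(BJ)/def2-SVP in the gas phase was 8.0 kcal/mol too high. Across the whole step you get a -31.4 kcal/mol reaction energy in electronic energy between the separate, relaxed molecules of the two sides at ωB97M-V/def2-TZVP//B3LYP-D3(BJ)/def2-SVP in the gas phase. The blind forecast of -30.0 kcal/mol for the reaction energy in electronic energy between the separate, relaxed molecules of the two sides at ωB97M-V/def2-TZVP//B3LYP-D3(BJ)/def2-SVP in the gas phase was 1.4 kcal/mol too high, which counts as a hit.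

From where else can you count? The two partners form a complex, and starting there the same saddle point shows a barrier in electronic energy above the complex of the two partners at ωB97M-V/def2-TZVP//B3LYP-D3(BJ)/def2-SVP in the gas phase that comes to 15.2 kcal/mol.

What do other levels give on the same geometries? Side by side, keeping the structures of the saddle point and of the minima on both sides as B3LYP-D3(BJ)/def2-SVP gave them, the barrier in electronic energy above the separated molecules in the gas phase is 1.1 kcal/mol at B3LYP-D3(BJ)/def2-SVP, 0.5 kcal/mol at B3LYP-D3(BJ)/6-31G(d), 7.2 kcal/mol at ωB97X-D/6-311+G(d,p), 6.1 kcal/mol at ωB97X-D/def2-SVP and 9.0 kcal/mol at ωB97M-V/def2-TZVP. Take the shifts one at a time: set against B3LYP-D3(BJ)/def2-SVP, B3LYP-D3(BJ)/6-31G(d)//B3LYP-D3(BJ)/def2-SVP moves the barrier, counted from the separated molecules, by 0.7 kcal/mol, which counts as about the same, both in electronic energy in the gas phase. Next, set against B3LYP-D3(BJ)/def2-SVP, ωB97X-D/def2-SVP//B3LYP-D3(BJ)/def2-SVP raises the barrier, counted from the separated molecules, by 5.0 kcal/mol, both in electronic energy in the gas phase. Finally, set against B3LYP-D3(BJ)/def2-SVP, ωB97X-D/6-311+G(d,p)//B3LYP-D3(BJ)/def2-SVP raises the barrier, counted from the separated molecules, by 6.1 kcal/mol, both in electronic energy in the gas phase.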